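At the reactant end of the path every bond still stands as drawn, and the discussion can start from the drawing alone. The step in question is `CS[C@H]1C[C@H:7]2[N:3]=[N:5][C@:8]1(C)[N:4]=[N:6]2>>CS[C@H]1C[CH:7]=[N:3][N:5]=[C:8]1C.[N:6]#[N:4]`. As drawn, from left to right, this step is a retro-Diels-Alder loss of dinitrogen from the bicyclic adduct of an azine and an alkene.

The reactant, `CS[C@H]1C[C@H:7]2[N:3]=[N:5][C@:8]1(C)[N:4]=[N:6]2`, has two bridgehead carbons, C7 and C8, joined by three bridges of two atoms each. Two of these bridges are pairs of nitrogens, each pair drawn with a double bond between its atoms. N3 is bonded to C7 and N5 to C8; in the other bridge, N4 is bonded to C8 and N6 to C7. Each bridgehead carbon therefore holds one bond into either nitrogen bridge. The third bridge is made of carbon: a methylene group on the side of C7 and, on the side of C8, a ring carbon that carries a methylthio group. C7 bears a hydrogen and C8 a methyl group. Any two of the bridges, closed through the bridgeheads, make a six-membered ring. On the right of the arrow stand `CS[C@H]1CC=NN=C1C`, a six-membered ring holding two neighbouring nitrogens, and `N#N`.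

Read across the arrow, the drawing fixes what has to change. C8-N4 and N6-C7 break. The atoms N4 and N6 leave as dinitrogen, and N4-N6 goes from a double to a triple bond. In the ring that stays, C8-N5 and C7-N3 each rise to a double bond, and N3-N5 drops to a single bond. The carbon bridge is drawn unchanged on both sides of the arrow.

For what comes next, the bond orders are of Wiberg's kind, in the IAO basis. The two bonds that break raise the open matters of this step. Where along the stretch of the path in which the bonds change does the transition state lie? Do C8-N4 and N6-C7 change together, or one after the other? And how high is the barrier?

For the energies that come, barriers are counted from the minimum at the reactant end of the path; unless something else is named they are given in electronic energy, in the gas phase, at B3LYP-D3(BJ)/def2-SVP.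

The position of the saddle point comes first. The transition state lies at 29% of the stretch of the path in which the bonds change. Judged by how far the bond changes have come, the transition state is central. There the two bonds that break are the ones to inspect: 29% into the stretch of the path in which the bonds change, the electronic energy at B3LYP-D3(BJ)/def2-SVP in the gas phase stands at 8.5 kcal/mol above the minimum at the reactant end of the path; C8-N4 is 1.83 Å long (bond order 0.54), N6-C7 is 1.78 Å long (0.59). The calculation assigns the step a barrier in electronic energy above the minimum at the reactant end of the path at B3LYP-D3(BJ)/def2-SVP in the gas phase that comes to 8.5 kcal/mol. Beside it stands a barrier in electronic energy above the minimum at the reactant end of the path at ωB97M-V/def2-TZVP//B3LYP-D3(BJ)/def2-SVP in the gas phase that comes to 11.4 kcal/mol.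

That leaves the question of sequence. Is either bond ahead of the other at the transition state? C8-N4 and N6-C7 are about equally far along at the transition state. Taken one by one, C8-N4 reaches half of its change at 34% of the stretch of the path in which the bonds change, and N6-C7 reaches half of its change at 36% of that stretch. Along the path C8-N4 and N6-C7 change together. The path has a single stage.

Beyond the barrier, the eye returns to the same two bonds: 97% into the stretch of the path in which the bonds change, the electronic energy at B3LYP-D3(BJ)/def2-SVP in the gas phase stands at 21.1 kcal/mol below the minimum at the reactant end of the path; C8-N4 is 2.40 Å long (bond order 0.06), N6-C7 is 2.47 Å long (0.05). At 97% of that stretch the path is not yet at its end: the energy there lies 15.6 kcal/mol above the minimum at the product end of the path. The step carries a -36.7 kcal/mol reaction energy in electronic energy between the minima at the two ends of the path at B3LYP-D3(BJ)/def2-SVP in the gas phase.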